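Which bonds have to be made and broken in `C[N+:7]([B-:2](F)(F)[CH2:1][CH:4]=[CH2:9])=[C:3](C)C>>C[N:7]([B:2](F)F)[C:3](C)(C)[CH2:9][CH:4]=[CH2:1]`?

C9-C3 forms and C1-B2 breaks. The step drawn here, read from left to right, is a transfer of the allyl group from boron to the imine carbon within the adduct of an allylborane with an imine, over a ring of six, giving an aminoborane. The reactant is a single molecule. B2 carries two fluorines, N7 and the methylene carbon C1 of the allyl group, and it bears a formal negative charge. N7 bears the formal positive charge; it holds a methyl group and is double-bonded to C3. C3 carries two methyl groups. In the allyl chain, C1 is singly bonded to C4, and C4 is double-bonded to the terminal methylene carbon C9. Within that chain C4-C1 rises to a double bond and C9-C4 drops to a single bond. N7-C3 also drops to a single bond. The product has no formal charges. In it, C3 holds N7, two methyl groups and C9. C9 is a methylene carbon joined to C4, and C1 is the terminal methylene carbon of the chain. B2 has three neighbours, the two fluorines and N7, and N7 holds B2, C3 and its methyl group.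

Every barrier here is an electronic energy at B3LYP-D3(BJ)/def2-SVP; a solvent model enters by single points alone, on the geometries optimised in the gas phase; barriers are heights above the reactant at its lowest located minimum. This step's numbers are for its boat transition state, which lies above the chair. This step has a barrier of 18.4 kcal/mol in the gas phase and one of 20.5 kcal/mol in a conductor-like polarizable continuum model of toluene, a shift of +2.1 kcal/mol with the change of medium. In the class as counted, 81 steps, a median shift of +1.2 kcal/mol is found, and a span of +0.5 kcal/mol to +1.8 kcal/mol for eight of ten; this step is one of the counted; it lies above that span. Should a further step of the class come up, the barrier in the gas phase plus 1.2 kcal/mol serves as the estimate of the one in the conductor-like model of toluene, the margin being 0.7 kcal/mol, the span's greatest distance from the median; that margin is on the change of medium alone; more than half of the median shift is margin here (0.7 kcal/mol of 1.2 kcal/mol): the direction carries to a further step, the size much less so. Taking this step as the case, 18.4 kcal/mol plus 1.2 kcal/mol is 19.6 kcal/mol; the calculation in the conductor-like model of toluene gives 20.5 kcal/mol; the two lie 0.9 kcal/mol apart, outside the margin; the barrier in the gas phase, left as it is, lies 2.1 kcal/mol from the value computed in the conductor-like model of toluene.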